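`C1(Oc2cc3C[C@H:1]([C:3](=[O:2])[NH:6][c:7]4nncs4)[N:5]=C(c4ccccc4)c3cc2OC)CCCC1`

The molecule is built on a benzene ring fused to a six-membered ring that contains the imine, and in that ring C1 lies between a methylene carbon and N5. The benzene ring carries a methoxy group and a cyclopentyloxy group, and the imine carbon carries a phenyl ring. From C1 hangs the amide, whose nitrogen N6 is joined through C7 to a five-membered thiadiazole ring.

`C1(Oc2cc3C[C@H:1]([C:3](=[O:2])[NH:6][c:7]4nncs4)[N:5]=C(c4ccccc4)c3cc2OC)CCCC1`

The moving part is C3-N6, with O2 and C1 on the carbon and H6 and C7 on the nitrogen. What happens here is a turn about the bond from carbon to nitrogen in an N-aryl amide. The task is to estimate what it costs to carry the amide from one minimum to the other. The structures and energies are those of the neural network potential OrbMol v2.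

The forecaster, who had the drawing, the kind of step and a note on the starting form but no number, reasoned that the electron-poor thiadiazole ring at C7 competed with the carbonyl for the lone pair on N6, which weakened the partial double bond compared with an ordinary secondary amide. The barrier was put below that of an alkyl amide, as the ring went on stabilising that lone pair once the carbonyl overlap was broken, although contacts lost from the start pushed it back up a little. The start was pictured with C7 beside O2, the ring lying flat with its sulfur in an attractive contact with O2, and H6 pointing toward C1 and weakly touching N5. The end was thought to put H6 beside O2 and push the ring toward C1 and the fused ring system, losing both contacts, adding steric strain and probably twisting the ring, with ring nitrogen lone pairs perhaps repelling N5 or the carbonyl. It was judged clearly higher than the start for those reasons. At the transition state the lone pair was taken to stand perpendicular to the carbonyl system, so C3-N6 was to stretch almost to a single bond yet stay fairly short, with the nitrogen on an electron-poor ring and the carbon still trigonal.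

The calculation gives the following path. The side of O2 is held by C7 at the start and by H6 at the end. The torsion O2-C3-N6-H6 moves from about 180° through 85° at the transition state to about 0°. The torsion angle O2-C3-N6-C7 is about -10° at the start, -128° at the transition state and about -160° at the end. At the saddle point C3-N6 reads 1.44 Å; it is 1.36 Å at the start and 1.38 Å at the end. The guess for the axis at the saddle point, 1.43 Å, was 0.01 Å too short. The sum of the three bond angles at N6 goes from 360° at the start to about 350° at the saddle point and to 357° at the end. C3-O2 is 1.20 Å in the transition state, against 1.22 Å at the start and 1.21 Å at the end. C3-C1 measures 1.54 Å at the saddle, against 1.53 Å at the start and 1.53 Å at the end. At the saddle point the contact H6···N5 stands at 3.1 Å; it is 2.3 Å at the start and 4.0 Å at the end. A turn about C1-C3 comes with the motion, and a turn about N6-C7 comes with the motion.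

Gas-phase electronic energy is meant, counted from the starting minimum. The energy profile passes through a saddle point 18.6 kcal/mol above the start. The path was followed from one starting conformer. The guess of 14.5 kcal/mol for the barrier proved 4.1 kcal/mol too low. The second minimum sits 11.9 kcal/mol above the first. The guess for the end minus the start, 6.0 kcal/mol, ended up 5.9 kcal/mol too low. OrbMol v2 imitates ωB97M-V with def2-TZVPD. The end minimum has a return barrier of 6.7 kcal/mol. Only one of the two ways over the top was calculated.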